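`c1cncc(-[n:7]2[n:8][cH:3][n:1][n:5]2)c1>>c1cncc([N-:7][N+:8]#[CH:3])c1.[N:1]#[N:5]`

`CC(C)(C)[n:7]1[n:8][cH:3][n:1][n:5]1>>CC(C)(C)[N-:7][N+:8]#[CH:3].[N:1]#[N:5]`

Each of the two reactions drawn here, read from left to right, is a loss of dinitrogen from a 2-substituted tetrazole to a nitrile imine.

The one change between the two structures is the group on N7: the 3-pyridyl member carries a 3-pyridyl group there, and the tert-butyl member carries a tert-butyl group. Everything else in the two drawings is the same. Each reactant is a tetrazole, a five-membered ring of four nitrogens and one carbon, running N7, N8, C3, N1, N5 and back to N7. C3 carries the ring's one hydrogen. In both reactions two ring bonds break, C3-N1 and N7-N5, and no new bond forms. N1 and N5, already bonded to each other, leave the ring as dinitrogen, drawn with a triple bond. The open chain left behind runs N7, N8, C3, with C3-N8 drawn as a triple bond, a positive formal charge on N8 and a negative one on N7: this is the nitrile imine. The 3-pyridyl group is a six-membered ring with one nitrogen, bonded to N7 through a ring carbon, with one further carbon between that carbon and the ring nitrogen. The tert-butyl group is bonded to N7 through a central carbon bearing three methyl groups. Either group sits directly on N7, one end of the breaking N7-N5 bond, and stays there in the product.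

No structure is optimised anew for the other kind of energy: geometries and harmonic frequencies are those of B3LYP-D3(BJ)/def2-SVP; gaps of 1.0 kcal/mol or less are left uncalled; either member's barrier starts from the reactant at its lowest located minimum; the level and the medium stay the same throughout: B3LYP-D3(BJ)/def2-SVP, in the gas phase; for the free energies every molecule counts as an ideal gas at 1 atm and 298.15 K.

For the 3-pyridyl member the barrier in electronic energy is 39.2 kcal/mol, for the tert-butyl member it is 45.5 kcal/mol: the 3-pyridyl member has the lower one, by 6.3 kcal/mol.

The 3-pyridyl member comes to a barrier of 34.2 kcal/mol in free energy, the tert-butyl member to one of 40.2 kcal/mol, a gap of 6.0 kcal/mol with the 3-pyridyl member as the lower.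

The change from electronic energy to free energy moves the 3-pyridyl member's barrier by -5.0 kcal/mol and the tert-butyl member's by -5.3 kcal/mol; with its sign, as the tert-butyl member's barrier less the 3-pyridyl member's, the gap reads +6.3 kcal/mol and then +6.0 kcal/mol: a move of 0.3 kcal/mol.

Over 46 counted pairs, made of 46 reactions of this class, a gap moves by 0.2 kcal/mol in the median where a barrier moves by 4.7 kcal/mol (sizes alone), and by 0.6 kcal/mol or less in eight pairs of ten; the order that is called in electronic energy, in 30 pairs, stands in free energy in 25, is turned round in none and is too close to call in 5; the count holds this pair too.

Should a further pair of this class come up, the estimate of the gap in free energy is the gap in electronic energy, to within 0.6 kcal/mol in eight cases of ten; a single barrier is another matter: its median move, 4.7 kcal/mol, is at least twice the gap's, 0.2 kcal/mol; these numbers are on the change of the kind of energy alone, not on how true the harmonic treatment is.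

This pair's own move of the gap, 0.3 kcal/mol, lies within the 0.6 kcal/mol of eight in ten; the pair's order holds: the 3-pyridyl member has the lower barrier in electronic energy and in free energy.

How often such an estimate holds was counted on some computed cases of the class; for further cases it may hold less often.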